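We start with the methoxy member on the board: `CO[c:5]1o[cH:3][cH:2][cH:6]1.Clc1ccccc1[CH:7]=[O:4]>>CO[C@:5]12O[C@H:3]([CH:2]=[CH:6]1)[C@H:7](c1ccccc1Cl)[O:4]2`. The group we care about sits on C5, a furan carbon bonded to the ring oxygen. C3 is bonded to that same ring oxygen, and it carries a hydrogen. On the other partner, `[O:4]=[CH:7]c1ccccc1Cl`, C7 is the aldehyde carbon, bearing a hydrogen and a benzene ring with a chlorine beside the point of attachment, and O4 is its carbonyl oxygen. That partner is the same in all five members.

Two bonds form, C3-C7 and C5-O4, and the reacting atoms make a ring of six atoms at the transition state. As drawn, C7-O4 drops to a single bond, C3-C2 and C6-C5 drop to single bonds, and C2-C6 rises to a double bond.

The five members differ in the group on C5 alone, so the variation sits directly on a reacting atom. Beside the methoxy furan we set `CS[c:5]1[cH:6][cH:2][cH:3]o1` with methylthio, `CC[c:5]1[cH:6][cH:2][cH:3]o1` with ethyl, `Cl[c:5]1[cH:6][cH:2][cH:3]o1` with chloro and `Br[c:5]1[cH:6][cH:2][cH:3]o1` with bromo. We can sort them by the atom bonded to C5: oxygen for methoxy, sulfur for methylthio, carbon for ethyl, and a halogen for chloro and bromo.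

From these drawings alone, the forecaster pictured a furan that would give electrons to an electron-poor aldehyde. The forecaster reasoned that positive character would collect at C5 and negative character on O4. It reasoned that a group able to donate into C5 would ease the barrier, and that one withdrawing from C5 would make it harder. The forecaster expected that the methoxy group would give the lowest barrier as the strongest lone-pair donor. Methylthio should come just behind, with a sulfur lone pair expected to overlap less well. Ethyl would sit in the middle on weak stabilization alone. The two halogens should come above that, with strong withdrawal and only weak donation back. The forecaster judged that bromine would harm C5 slightly less than chlorine, and it expected that the chloro member would stand last.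

Now we need energies on the board, and a convention comes with them: unless the sentence names something else, read every energy as electronic energy at ωB97M-V/def2-TZVP on geometries from B3LYP-D3(BJ)/def2-SVP in the gas phase and every barrier as measured from the separated molecules. For the five barriers, the blind forecast that the barriers would rise in the order the methoxy member, the methylthio member, the ethyl member, the bromo member and the chloro member holds as far as the calculation tells them apart: in rising order of the barrier in electronic energy above the separated molecules at ωB97M-V/def2-TZVP//B3LYP-D3(BJ)/def2-SVP in the gas phase: the methoxy member, 12.2 kcal/mol; the methylthio member, 18.1 kcal/mol, and the ethyl member, 18.9 kcal/mol, about the same; the chloro member, 21.3 kcal/mol, and the bromo member, 22.0 kcal/mol, about the same. That leaves us a range of 9.8 kcal/mol between the lowest and the highest value of the barrier in electronic energy above the separated molecules at ωB97M-V/def2-TZVP//B3LYP-D3(BJ)/def2-SVP in the gas phase in the series to think about.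

What else changes from member to member? We begin with the distance between C5 and O4 at the transition state. In rising order of the length of C5-O4 at the transition state: the ethyl member, 1.97 Å, and the bromo member, 1.98 Å, and the chloro member, 1.98 Å, about the same; the methylthio member, 2.05 Å; the methoxy member, 2.10 Å. Does the barrier go along with that distance?

Among the five members, in every pair that differs in both, the lower barrier in electronic energy above the separated molecules at ωB97M-V/def2-TZVP//B3LYP-D3(BJ)/def2-SVP in the gas phase goes with the longer C5-O4 distance at the transition state; in two further pairs the barrier differs though that distance does not.

We turn now to the charges on the reacting atoms, and to how the new bonds develop. A word on terms: by bond order is meant the Wiberg bond order in the IAO basis, by charge the IAO charge, at B3LYP-D3(BJ)/def2-SVP. Starting from C5, the atom that carries the varied group, in rising order of the charge on C5 at the transition state: the methylthio member, 0.18 e; the bromo member, 0.23 e; the chloro member, 0.28 e; the ethyl member, 0.34 e; the methoxy member, 0.49 e. Does the barrier go along with that charge?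

Among the five members, in six of the eight pairs that differ in both, the lower barrier in electronic energy above the separated molecules at ωB97M-V/def2-TZVP//B3LYP-D3(BJ)/def2-SVP in the gas phase goes with the more positive charge on C5 at the transition state, in the other two with the less positive.

At the other end of the forming carbon-oxygen bond stands O4, where the calculation has a charge of -0.56 e on O4 at the transition state of the methoxy member and a charge of -0.54 e on O4 at the transition state of the methylthio member. Beside those we write a charge of -0.50 e on O4 at the transition state of the ethyl member, a charge of -0.48 e on O4 at the transition state of the bromo member and a charge of -0.49 e on O4 at the transition state of the chloro member.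

Next we ask how evenly the two new bonds develop. On the board go a synchronicity of 0.64 at the transition state of the methoxy member and a synchronicity of 0.69 at the transition state of the methylthio member. Next to them we put a synchronicity of 0.80 at the transition state of the ethyl member, a synchronicity of 0.78 at the transition state of the bromo member and a synchronicity of 0.78 at the transition state of the chloro member. Staying with the methoxy member, C3-C7 is further along than C5-O4 at the transition state of the methoxy member, and on average the two forming bonds stand at 49% of their change in bond order at the transition state of the methoxy member. Alongside it, on average the two forming bonds stand at 55% of their change in bond order at the transition state of the methylthio member. Along the path, the transition state is central in all five members.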